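Read as drawn, `C/[C-:7]=C(\O)[N+:8](C)(C)[CH3:6]>>C[C:7](=C(O)[N:8](C)C)[CH3:6]` has three reacting atoms: the methyl carbon C6, the nitrogen N8 that carries it, and the alkene carbon C7, two bonds away from N8. A carbon-carbon bond forms and a carbon-nitrogen bond breaks: this step and the other members of its class, steps that start from one molecule, taken from a public data set and computed anew, share this pattern of bonds. In the steps of one class the same bonds change and the same ones share an atom; the members have at most 10 non-hydrogen atoms. The reactant is a single molecule with two opposite formal charges, which cancel. C7 bears the negative charge and a methyl group, and a double bond joins it to the neighbouring alkene carbon. That neighbouring carbon bears a hydroxyl group and N8. N8 bears the positive charge and four carbon substituents: the alkene carbon, two unlabelled methyl groups and C6, itself a methyl group. Between C6 and C7 lie three bonds, through N8 and the alkene carbon, and the two atoms share no bond in the reactant. In the step, the C6-N8 bond breaks and the new C6-C7 bond forms. The product carries no formal charge: C7 now bears two methyl groups, C6 being the new one, and N8, a neutral amine nitrogen, bears two methyl groups and the alkene carbon. In this class one molecule passes through the saddle point; its barriers here are measured from the minimum at the reactant end of the path, at B3LYP-D3(BJ)/def2-SVP, gas phase, on that level's own geometries and harmonic frequencies. To the electronic barrier is added the change in zero-point energy, the energy that a molecule's vibrations keep even at absolute zero. The electronic barrier of this step, 33.1 kcal/mol, becomes 30.4 kcal/mol with zero-point energy: the correction amounts to -2.7 kcal/mol. Over 135 counted steps of the class: a median correction of -1.7 kcal/mol, -2.8 kcal/mol to -1.0 kcal/mol for four in five; this step's correction lies inside that range. With 1.7 kcal/mol taken off, the electronic barrier met the barrier with zero-point energy within 1.1 kcal/mol in at least four of five counted steps; the same serves for a further step of the class. On this step the rule predicts 31.4 kcal/mol, the calculation finds 30.4 kcal/mol, 1.0 kcal/mol away, inside the margin.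

How often such an estimate holds was counted on some computed cases of the class; for further cases it may hold less often.

B3LYP-D3(BJ)/def2-SVP puts this step's electronic barrier too low: on the same geometries ωB97M-V/def2-TZVP gives 40.4 kcal/mol.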